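I start at the reactant end of the path, with nothing but the drawing in front of me: `CC(C)/[CH:6]=[S+:5]/[O-:9].c1csc([CH:8]=[CH2:7])n1>>CC(C)[C@H:6]1[S:5][O:9][CH2:7][C@@H:8]1c1nccs1`. As drawn, from left to right, this step is a 1,3-dipolar cycloaddition of a sulfine (a thiocarbonyl oxide) to an alkene.

In the left-hand partner, C6 carries an isopropyl group and one hydrogen and is double-bonded to S5. S5 holds O9, and the drawing puts a plus sign on S5 and a minus sign on O9. The other partner is a thiazole ring with a vinyl arm: C8 is joined to the ring and carries one hydrogen, and C7 is the methylene end of the double bond.

Reading across the arrow, two bonds form: C6-C8 and O9-C7. C6-S5 drops to a single bond, and C8-C7 drops to a single bond. The plus and minus signs are gone on the right-hand side. The atoms C6, S5, O9, C7 and C8 now make a five-membered ring, and going round it you meet them in just that sequence, with C8 joined back to C6. The isopropyl group stays on C6, the thiazole ring stays on C8, and the thiazole ring is drawn alike on both sides. C6 and C8 are the two stereocentres on the right-hand side, and C7 is the one methylene carbon in the new ring.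

Now for the path itself, from the reactant end onward. What follows is electronic energy at B3LYP-D3(BJ)/def2-SVP in the gas phase wherever nothing else is named, with each barrier counted from the complex of the two partners. The path computed for this step runs through the exo saddle point. Charges are IAO charges and bond orders are Wiberg bond orders in the IAO basis.

How far apart do C6 and C8 stand on the way up, how far apart O9 and C7, and at what energy? At 26% of the stretch of the path in which the bonds change the electronic energy at B3LYP-D3(BJ)/def2-SVP in the gas phase is 10.6 kcal/mol above the complex of the two partners, with C6-C8 at 2.58 Å (bond order 0.10), O9-C7 at 2.27 Å (0.17).

Where on that stretch does the transition state lie? The transition state comes at 50% of the stretch of the path in which the bonds change, and judged by how far the bond changes have come, the transition state is early.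

How high is the barrier? The calculation finds a 15.6 kcal/mol barrier in electronic energy above the complex of the two partners at B3LYP-D3(BJ)/def2-SVP in the gas phase. Beside it stands a 24.5 kcal/mol barrier in electronic energy above the complex of the two partners at ωB97M-V/def2-TZVP//B3LYP-D3(BJ)/def2-SVP in the gas phase.

Along the path the bonds change in one stage.

Now back to C6-C8 and O9-C7, on the way down from the transition state. At 98% of the stretch of the path in which the bonds change the electronic energy at B3LYP-D3(BJ)/def2-SVP in the gas phase is 17.7 kcal/mol below the complex of the two partners, with C6-C8 at 1.77 Å (bond order 0.87), O9-C7 at 1.45 Å (0.95).

The point at 98% of that stretch is not the path's end: its energy stands 14.6 kcal/mol above the minimum at the product end of the path. The step comes out with a reaction energy of -32.3 kcal/mol in electronic energy between the minima at the two ends of the path at B3LYP-D3(BJ)/def2-SVP in the gas phase. Oxidised sulfur needs a larger basis than def2-SVP. On the same geometries the more reliable ωB97M-V/def2-TZVP gives this step a reaction energy of -27.6 kcal/mol.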